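Take the reaction as drawn, and read off which groups sit on or next to the reacting atoms: `C/[N+:7]([CH2-:5])=[CH:4]/C#N.N#C[C:8]#[C:3]C#N>>C[N:7]1[CH2:5][C:3](C#N)=[C:8](C#N)[C@H:4]1C#N`. As drawn, from left to right, this step is a 1,3-dipolar cycloaddition of an azomethine ylide to an alkyne. Start with the ylide, `C/[N+:7]([CH2-:5])=[CH:4]/C#N`. What does N7 carry? It has a methyl group, the formal positive charge, a single bond to C5 and a double bond to C4. C5 is a methylene end: it has two hydrogens and the formal negative charge, and no further group. C4 is the other end, and it has one hydrogen and a cyano group. You can see at once that the two carbon ends differ: one bears a cyano group, the other bears hydrogens alone. Now the alkyne, `N#C[C:8]#[C:3]C#N`. C3 and C8 are joined by a triple bond, and each bears one cyano group and no hydrogen, so you meet the same atoms whichever end you read from. That puts three cyano groups on the four reacting carbons, one each on C4, C3 and C8, and none on C5. Which bonds must form? There are two, both between carbons: C4-C8 forms and C5-C3 forms. So the end with the cyano group joins C8, and the methylene end joins C3. What is new in the product, `C[N:7]1[CH2:5][C:3](C#N)=[C:8](C#N)[C@H:4]1C#N`? It is a five-membered ring with one nitrogen in it. In that ring, C8-C3 is a double bond with a cyano group on each of its carbons, C4 is a stereocentre bearing its hydrogen and cyano group, and N7 is a neutral amine nitrogen that keeps its methyl group. The geometries come from B3LYP-D3(BJ)/def2-SVP; the barriers, electronic energies in the gas phase, count from the complex of the two partners. A complex of the two molecules lies 6.1 kcal/mol below them at M06-2X/def2-TZVP, and the saddle point 4.3 kcal/mol below them: counted from the separated molecules the barrier would be negative, so the barriers here count from the complex. From M06-2X/def2-TZVP to ωB97M-V/def2-TZVP this step's barrier goes from 1.8 kcal/mol to 1.3 kcal/mol: by -0.5 kcal/mol. Its class, 137 steps computed alike, has a median of -0.5 kcal/mol for that change, with eight of ten from -0.9 kcal/mol to -0.2 kcal/mol: this step lies inside that span. What to allow for on a next step of this class computed alike: 0.4 kcal/mol around the barrier at M06-2X/def2-TZVP with the class's median added, as in eight of ten or more of these steps. For this step the sum is 1.3 kcal/mol and the barrier at ωB97M-V/def2-TZVP 1.3 kcal/mol: 0.0 kcal/mol apart, within the allowance; without the median added the miss is 0.5 kcal/mol; this step is one of the 137 steps counted.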